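`CC(C)[CH:5]=[C:3]=O.CC(C)[CH:2]=[C:4]=O`

Begin with what the drawings alone can tell. Each reaction joins two ketene molecules into a four-membered ring that carries two ketone groups. One partner is `CC(C)C=C=O` in both reactions, with its isopropyl group on C2. The other partner is `CC(C)C=C=O` in the isopropyl member and `CO[CH:5]=[C:3]=O` in the methoxy member. The one thing changed is the group on C5: isopropyl in the first reaction, methoxy in the second.

Where does that group sit relative to the bonds that change? C5-C4 forms, and C5-C3 drops to a single bond. C3-C2 forms in the same step, and C2-C4 drops to a single bond. The varied group therefore stands directly on an atom that gains a bond.

A careful reader has to ask several things before saying anything about this swap. Does the barrier shift at all, and by how much? Which of the two new bonds has come further in each member? Does the charge on C5 respond? Does anything else at the transition state differ? Where does each reaction end?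

Energies need a convention before they mean anything. The level is ωB97M-V/def2-TZVP//B3LYP-D3(BJ)/def2-SVP in the gas phase and the energies are given in electronic energy, unless something else is named; a barrier is counted from the separated molecules. With that fixed, the barrier question can be put to the calculation: going from the isopropyl member to the methoxy member lowers the barrier in electronic energy above the separated molecules at ωB97M-V/def2-TZVP//B3LYP-D3(BJ)/def2-SVP in the gas phase by 1.1 kcal/mol, from 16.7 kcal/mol to 15.6 kcal/mol.

That comparison leaves the structures open. How do the bonds stand at each transition state? Bond orders and charges have to be defined before they can be compared: the charges are IAO charges and the bond orders are of Wiberg's kind, in the IAO basis, at B3LYP-D3(BJ)/def2-SVP.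

The new bond at the varied atom is the one to examine to begin with, set against its partner across the ring. Taking the two members in turn, at the transition state of the isopropyl member, C5-C4 is further along than C3-C2; at the transition state of the methoxy member, C3-C2 is less advanced than C5-C4.

Then comes the atom that carries the varied group. Does C5 hold the same charge in both members? In the calculation, the charge on C5 at the transition state of the isopropyl member, -0.23 e, is more negative than that at the transition state of the methoxy member, -0.03 e.

Does a contrast of that kind reach the other reacting atoms, or the overall progress of the bonds? Side by side, the two members are about the same in the mean share of their change in bond order that the two forming bonds have made, the charge on C3, the charge on C2, the charge on C4 and the synchronicity, all at the transition state.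

Now the end of the path. The two products share the ring and differ in the group on C5, and only a calculated energy can say what that is worth. The reaction energy in electronic energy between the separate, relaxed molecules of the two sides at ωB97M-V/def2-TZVP//B3LYP-D3(BJ)/def2-SVP in the gas phase for the isopropyl member, -30.4 kcal/mol, is higher than that for the methoxy member, -34.6 kcal/mol.

One question remains for the sceptic: how far does the barrier comparison hang on the method? The barrier in electronic energy above the separated molecules at B3LYP-D3(BJ)/def2-SVP in the gas phase for the isopropyl member, 12.8 kcal/mol, and that for the methoxy member, 12.2 kcal/mol, are about the same.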